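A: The forecaster saw the structures, the bonds that change, the level and the medium, and it saw no number of the calculation. The step as drawn is `CCOC(=O)C[C:5](C)([CH3:3])[O:4][C:9](SC)=[S:2]>>CCOC(=O)C[C:5](C)=[CH2:3].CS[C:9](=[O:4])[SH:2]`

B: What does it name?

A: As drawn, from left to right, this step is a Chugaev elimination.

B: Then read the structure for me. What is bonded to what?

A: C5 is a tertiary carbon bonded to O4, to C3, to a second methyl group and to the methylene chain that leads to the ester group. H3 is bonded to C3. C9 carries O4, the methylthio group and S2 as a thione sulfur.

B: And which bonds change?

A: H3-S2 forms, and H3-C3 and C5-O4 break. C3-C5 rises to a double bond, O4-C9 rises to a double bond, and C9-S2 drops to a single bond. H3, C3, C5, O4, C9 and S2 make up a ring of six atoms at the transition state.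

B: What did the forecaster make of the tertiary carbon?

A: The forecaster reasoned that a tertiary C5 would weaken the carbon-oxygen bond. It expected the cleavage to run ahead of the hydrogen transfer.

B: And the sulfur, what role did it get?

A: The forecaster judged sulfur to be a fairly weak base. It expected the hydrogen transfer to be the more demanding part and to carry the main cost of the ring.

B: Where did those two lines of thought end?

A: The forecaster pictured an advanced cleavage of C5-O4 balanced against an incomplete transfer of H3. It concluded that the transition state would be central. It guessed one figure for the barrier and one length each for H3-S2 and C5-O4.

B: Take the breaking bond to oxygen. What does the geometry give?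

A: The calculation has C5-O4 measuring 1.48 Å at the reactant end of the path and C5-O4 measuring 2.22 Å at the transition state. The forecast of 2.05 Å for C5-O4 is 0.17 Å shorter than the calculated value.

B: Now the hydrogen. Where does it stand?

A: H3 starts on C3, with H3-C3 measuring 1.10 Å at the reactant end of the path, and the transition state has H3-C3 measuring 1.20 Å at the transition state. On the sulfur side, the path ends with H3-S2 measuring 1.36 Å at the product end of the path, and the transition state has H3-S2 measuring 1.91 Å at the transition state. The forecast of 1.70 Å for H3-S2 is 0.21 Å shorter than the calculated value.

B: How high is the climb, and what does the step deliver?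

A: Unless something else is named, an energy here is a free energy (harmonic, 1 atm) at ωB97M-V/def2-TZVP on geometries from B3LYP-D3(BJ)/def2-SVP in the gas phase and a barrier is counted from the minimum at the reactant end of the path. The step as a whole comes out with a reaction energy of -3.7 kcal/mol at ωB97M-V/def2-TZVP//B3LYP-D3(BJ)/def2-SVP in the gas phase, in free energy (harmonic, 1 atm), between the minima at the two ends of the path.

B: And the barrier, across the methods?

A: Level after level on the same structures (the saddle point and the minima on both sides, from B3LYP-D3(BJ)/def2-SVP), the barrier in free energy (harmonic, 1 atm) above the minimum at the reactant end of the path in the gas phase reads 18.0 kcal/mol at B3LYP-D3(BJ)/def2-SVP, 19.8 kcal/mol at B3LYP/6-31G(d), 26.5 kcal/mol at M06-2X/def2-TZVP, 20.5 kcal/mol at PBE0-D3(BJ)/def2-SVP and 24.8 kcal/mol at ωB97M-V/def2-TZVP. The blind forecast of 33.0 kcal/mol for the barrier in free energy (harmonic, 1 atm) above the minimum at the reactant end of the path at ωB97M-V/def2-TZVP//B3LYP-D3(BJ)/def2-SVP in the gas phase lies 8.2 kcal/mol over the calculated value.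

B: What about the bonding at the saddle point?

A: The charges are IAO charges and the bond orders are of Wiberg's kind, in the IAO basis, at B3LYP-D3(BJ)/def2-SVP. For the bonds that form or break, the optimised structure shows H3-S2 with a bond order of 0.25 at the transition state, H3-C3 with a bond order of 0.65 and C5-O4 with a bond order of 0.20. Elsewhere in the ring it shows C3-C5 with a bond order of 1.27, O4-C9 with a bond order of 1.53 and C9-S2 with a bond order of 1.30.

B: Does the charge on the oxygen move?

A: O4 carries a charge of -0.33 e on O4 at the reactant end of the path and a charge of -0.47 e on O4 at the transition state.

B: How do the bond changes run along the path?

A: Along the path the bonds change in one stage. Along the path H3-C3 and H3-S2 change together. Along the path H3-S2 lags behind C5-O4.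

B: Put them on a common scale. How far has each one come?

A: H3-S2 has covered 27% of the way to its product bond order at the transition state; H3-C3 has covered 32% of the way to its product bond order; C5-O4 has covered 76% of the way to its product bond order. On average the three forming and breaking bonds stand at 45% of their change in bond order. The blind forecast that the transition state would be central holds: this is a central transition state.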